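In `C[N+:1](C)([C@@H:4](CCC1CC1)[CH3:3])[O-:2]>>C1CC1CC[CH:4]=[CH2:3].C[N:1](C)[OH:2]`, the positively charged nitrogen N1 carries two methyl groups, the negatively charged oxygen O2 and the secondary carbon C4. The step drawn here, read from left to right, is a Cope elimination. The reactant `[CH3:3][C@H:4](CCC1CC1)[N+:1](C)(C)[O-:2]` is a tertiary amine oxide, and its two formal charges stand on the directly bonded atoms N1 and O2. C4 is a stereocentre: besides N1 it bears one hydrogen, the methyl carbon C3 and a chain of two methylene groups that ends in a cyclopropyl ring of three carbons. C3 is bonded to C4 and bears three hydrogens, one of them named H3. Two bonds break and one forms as drawn: C3-H3 breaks, C4-N1 breaks, and H3-O2 forms. The one reactant gives two molecules. The hydrocarbon `[CH2:3]=[CH:4]CCC1CC1` is a terminal alkene: C3-C4 rises to a double bond, C3 is a methylene end, and C4 bears one hydrogen and the chain. The second product, `C[N:1](C)[OH:2]`, is a hydroxylamine: N1 is neutral and bears the two methyl groups and O2, and O2, neutral as well, bears H3. In the steps of this class one molecule passes through the saddle point; either barrier is a height above the reactant at its lowest located minimum; energies, harmonic frequencies and geometries are from B3LYP-D3(BJ)/def2-SVP, the gas ideal, 1 atm, 298.15 K. Zero-point energy, thermal enthalpy and entropy all change on the way up; the first two changes, and minus the temperature times the third, make the electronic barrier a free energy of activation. This step's correction, -4.3 kcal/mol, is the barrier in free energy, 13.5 kcal/mol, less the electronic barrier, 17.8 kcal/mol. Taken alone the entropy term amounts to -0.1 kcal/mol; with one molecule, translation is kept and rotation nearly so, and what changes is vibration. 86 of this class's steps give a median correction of -4.5 kcal/mol; their middle four fifths span -5.5 kcal/mol to -3.5 kcal/mol; the step told here lies inside that range. The rule to carry over: electronic barrier less 4.5 kcal/mol gives the barrier in free energy, within 1.0 kcal/mol for at least four in five counted steps. Tried on this step: 17.8 kcal/mol with 4.5 kcal/mol taken off comes to 13.3 kcal/mol; the calculation gives 13.5 kcal/mol: 0.2 kcal/mol off, inside the margin. This step's electronic barrier is better taken from ωB97M-V/def2-TZVP, which on the same geometries gives 27.0 kcal/mol.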